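`[CH:7](=[CH2:10])[C:9](C)(C)[O:2][c:4]1[cH:8][c:6](OC)c2cnc(C)cc2[c:1]1C`

The forecaster thought of the two methyl groups on C9 on seeing `[CH:7](=[CH2:10])[C:9](C)(C)[O:2][c:4]1[cH:8][c:6](OC)c2cnc(C)cc2[c:1]1C>>O(C)[C:6]1=c2cnc(cc2=[C:1]([C:4]([C@H:8]1[CH2:10][CH:7]=[C:9](C)C)=[O:2])C)C`. The reaction is the Claisen rearrangement of an allyl aryl ether.

What do the two drawings show? In the reactant O2 joins C4 of the ring to C9, and C9 bears the two methyl groups and a vinyl group made of C7 and C10. C8 is the ring carbon next to C4 that carries hydrogen. C1, the other neighbour of C4, carries a methyl group. Between the drawings C10-C8 forms and C9-O2 breaks. O2-C4 turns into a double bond, C7-C9 turns into a double bond, and C10-C7 falls to a single bond. In the product C8 bears a hydrogen and the new chain through C10.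

How high should the barrier be? The forecaster reasoned that the methyl groups would make C9 a tertiary centre stabilised by the allyl unit. That should weaken the carbon-oxygen bond and should stabilise the partial positive charge at C9. The forecaster argued, mistakenly, that the fused pyridine ring should cushion what the reacting ring gives up, when in fact bonding at C8 costs the pyridine ring its aromatic sextet too. Counting on that supposed cushion, it reasoned that both effects would bring the barrier below that of a plain allyl aryl ether.

How long should the two partial bonds be? The forecaster expected both to be longer than in the unsubstituted case. It pictured an early dissociative transition state. The forecaster reasoned that C10-C8 should be the longer of the two because of that dissociative character.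

On what do the numbers rest? The neural network potential OrbMol v2 gave both geometries and energies. Values are gas-phase electronic energy, measured from the starting minimum.

How high is the barrier in the calculation? This step has a 37.5 kcal/mol barrier. The blind forecast of 30.0 kcal/mol for the barrier was 7.5 kcal/mol too low. The barrier is that of one initial conformer.

What of the energy of the product? The calculation arrives at a reaction energy of 16.8 kcal/mol, from start to end of the path.

How far have the bonds around the reacting atoms changed at the transition state? The bond orders are Wiberg values, from GFN2-xTB. The bond that forms and the bond that breaks show a C10-C8 bond order of 0.36 at the saddle point and a C9-O2 bond order of 0.23. Around the oxygen and its ring carbon the saddle point has an O2-C4 bond order of 1.45 and a C4-C1 bond order of 1.24. In the allyl unit the computed structure has a C7-C9 bond order of 1.43 and a C10-C7 bond order of 1.45. The ring bond at C8 shows a C8-C6 bond order of 1.29.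

What are the lengths of the breaking bond? The optimised reactant has a C9-O2 length of 1.45 Å at the path's start, and the saddle point has C9-O2 at 2.20 Å in the transition structure. The guess of 2.35 Å for C9-O2 was 0.15 Å too long.

And the bond that forms? The product has C10-C8 of length 1.58 Å at the path's product end, and the saddle point has C10-C8 at 2.15 Å in the transition state. The guess of 2.50 Å for C10-C8 lay 0.35 Å too long. The potential was trained to match ωB97M-V/def2-TZVPD. To match DFT on steps of this kind, the energy of the saddle point was lowered by three tenths of a kcal/mol.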